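How far along its path does the saddle point of this step lie, and does the step go with others of its kind?

Good question, and the place to begin is the drawing itself: `FC(F)(F)O[C@@H:8]1C[CH:9]=[CH:5][CH:7]=[CH:3]1>>FC(F)(F)O[C:8]1=[CH:3][CH:7]=[CH:5][CH2:9]C1`. Look at the groups around the reacting atoms. C8 is the carbon that carries H8, and it also carries the trifluoromethoxy group through its oxygen. The other two neighbours of C8 are C3, a ring carbon with one hydrogen of its own, and an unlabelled methylene group. That same methylene group is also a neighbour of C9, so one carbon separates C8 from C9 on that side of the ring. C9 carries one hydrogen in the reactant and is joined to C5 by a double bond.

The step drawn here, read from left to right, is a [1,5]-sigmatropic hydrogen shift.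

Let us walk through it slowly. The reactant is a six-membered carbocycle with two double bonds joined by one single bond. Those double bonds lie between C9 and C5 and between C7 and C3, and C5 and C7 are linked by the single bond between them. In this step H8-C8 breaks and H8-C9 forms, so one bond is lost and one new bond appears. The labelled chain between the two ends runs C8, C3, C7, C5, C9, and every bond along it changes. C8-C3 rises to a double bond and C7-C5 rises to a double bond, while C3-C7 drops to a single bond and C5-C9 drops to a single bond.

Now read the product. It is again a six-membered carbocycle with two double bonds joined by one single bond, and these double bonds now lie between C8 and C3 and between C7 and C5. The trifluoromethoxy group stays on C8, which has become a carbon of a double bond. C8 is drawn with a defined configuration in the reactant and has three neighbours and no such configuration in the product. C9 has become a methylene group, holding the former H8 and its original hydrogen, and it stands beside the unlabelled methylene group, which takes no part in the bond changes.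

Counted from the minimum at the reactant end of the path, the energies are electronic, at B3LYP-D3(BJ)/def2-SVP in the gas phase; how far a bond has come is measured by the share made of its change in Wiberg bond order from end to end of the path.

41.4 kcal/mol up to the saddle point, -2.9 kcal/mol from end to end of the path.

The saddle point in numbers: H8-C9 1.51 Å (bond order 0.43) and H8-C8 1.51 Å (bond order 0.43).

50%: so far, on the mean, the two forming and breaking bonds have come at the saddle point; over 508 steps of the class, computed alike, the median is 49%, and the middle eight tenths run from 47% to 51%: this step lies at the upper edge of that span, within a point of its end.

Halved at the median of their reaction energies, -3.4 kcal/mol, these steps show a median of 49% at the saddle points of the half with the lower reaction energies and of 50% in the other half: within a point of each other: in this class the two halves do not part; this step is of the half with the higher reaction energies.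

Three classes, computed alike and ordered by their median reaction energies, each with that median and, behind it, the median of how far the bonds have come at its saddle points: a Diels-Alder reaction with an alkyne as the dienophile, 78 steps: -54.9 kcal/mol, 29%; a retro-Diels-Alder loss of an alkene from a bicyclooctadiene to an arene, 43 steps: -10.3 kcal/mol, 50%; this step's class, 508 steps: -3.4 kcal/mol, 49%.

A next step of this step's class has 2 points to allow for around the class's median: eight of ten or more of its steps keep within that.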